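A: Start with the drawing: `COc1ccc([C:4]#[C:8][C@H:9](C)[O:6][S:7]C)cc1>>COc1ccc([C:4](=[C:8]=[CH:9]C)[S@@:7](C)=[O:6])cc1`. C4 carries the para-methoxyphenyl ring, and C8 carries nothing but its bonds to C4 and C9. C9 holds a methyl group and a hydrogen. O6 joins C9 to S7, which bears a methyl group.

B: Which bonds have to change?

A: C4-S7 forms and C9-O6 breaks. C8-C9 rises to a double bond. O6-S7 rises to a double bond. C4-C8 is drawn triple on the left and double on the right.

A: As drawn, from left to right, this step is a [2,3]-sigmatropic rearrangement of a propargylic sulfenate to an allenyl sulfoxide.

B: What shape does the transition state take?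

A: The reacting atoms C4, C8, C9, O6 and S7 form a ring of five atoms.

B: What would one expect from the structures alone?

A: The forecaster expected a facile step. It reasoned that the electron-rich aryl group would lower the barrier somewhat. It argued that the sulfoxide would be far more stable than the sulfenate. The forecaster expected the aryl-conjugated allene to add to that, so the step should run strongly downhill.

B: So how high is the climb?

A: Here the level is ωB97M-V/def2-TZVP//B3LYP-D3(BJ)/def2-SVP in the gas phase, energies are told in electronic energy and a barrier is measured from the minimum at the reactant end of the path, save where something else is named. The calculation gives a barrier of 23.1 kcal/mol in electronic energy above the minimum at the reactant end of the path at ωB97M-V/def2-TZVP//B3LYP-D3(BJ)/def2-SVP in the gas phase. The blind forecast of 17.0 kcal/mol for the barrier in electronic energy above the minimum at the reactant end of the path at ωB97M-V/def2-TZVP//B3LYP-D3(BJ)/def2-SVP in the gas phase turned out 6.1 kcal/mol too low.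

B: That is the bare electronic energy. What do the other kinds of energy give?

A: With zero-point energy the step has a barrier of 21.5 kcal/mol in electronic energy with zero-point energy above the minimum at the reactant end of the path at ωB97M-V/def2-TZVP//B3LYP-D3(BJ)/def2-SVP in the gas phase. Enthalpy gives a barrier of 21.3 kcal/mol in enthalpy above the minimum at the reactant end of the path at ωB97M-V/def2-TZVP//B3LYP-D3(BJ)/def2-SVP in the gas phase. Free energy gives a barrier of 23.0 kcal/mol in free energy (harmonic, 1 atm) above the minimum at the reactant end of the path at ωB97M-V/def2-TZVP//B3LYP-D3(BJ)/def2-SVP in the gas phase, and then a barrier of 23.0 kcal/mol in free energy (harmonic, 1 M) above the minimum at the reactant end of the path at ωB97M-V/def2-TZVP//B3LYP-D3(BJ)/def2-SVP in the gas phase.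

B: And the soft vibrations?

A: In the treatment after Grimme, each vibration's entropy lies between that of a harmonic oscillator and that of a free rotor, the softer the vibration the closer to the rotor, while zero-point energy and enthalpy stay harmonic. That treatment gives a barrier of 22.2 kcal/mol in free energy (low modes after Grimme, 1 atm) above the minimum at the reactant end of the path at ωB97M-V/def2-TZVP//B3LYP-D3(BJ)/def2-SVP in the gas phase, and then a barrier of 22.2 kcal/mol in free energy (low modes after Grimme, 1 M) above the minimum at the reactant end of the path at ωB97M-V/def2-TZVP//B3LYP-D3(BJ)/def2-SVP in the gas phase.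

B: What about the level used for the geometries, starting with zero-point energy?

A: At B3LYP-D3(BJ)/def2-SVP in the gas phase, electronic energy with zero-point energy in place of electronic energy lowers the barrier, counted from the minimum at the reactant end of the path, by 1.6 kcal/mol.

B: And enthalpy there?

A: At B3LYP-D3(BJ)/def2-SVP in the gas phase, enthalpy in place of electronic energy lowers the barrier, counted from the minimum at the reactant end of the path, by 1.8 kcal/mol.

B: Now keep the geometries and change the level.

A: On the geometries optimised at B3LYP-D3(BJ)/def2-SVP, the saddle point's and those of the minima on both sides, the barrier in electronic energy above the minimum at the reactant end of the path in the gas phase comes to 20.7 kcal/mol at B3LYP-D3(BJ)/def2-SVP, 27.8 kcal/mol at M06-2X/6-311+G(d,p), 28.8 kcal/mol at M06-2X/6-31G(d), 17.1 kcal/mol at PBE0-D3(BJ)/def2-TZVP and 23.1 kcal/mol at ωB97M-V/def2-TZVP.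

B: Set each against the level of the geometries.

A: First, with B3LYP-D3(BJ)/def2-SVP as the reference, M06-2X/6-311+G(d,p)//B3LYP-D3(BJ)/def2-SVP gives a barrier, counted from the minimum at the reactant end of the path, that is 7.1 kcal/mol higher, in electronic energy in the gas phase. Next, with B3LYP-D3(BJ)/def2-SVP as the reference, M06-2X/6-31G(d)//B3LYP-D3(BJ)/def2-SVP gives a barrier, counted from the minimum at the reactant end of the path, that is 8.1 kcal/mol higher, in electronic energy in the gas phase. Then, with B3LYP-D3(BJ)/def2-SVP as the reference, PBE0-D3(BJ)/def2-TZVP//B3LYP-D3(BJ)/def2-SVP gives a barrier, counted from the minimum at the reactant end of the path, that is 3.6 kcal/mol lower, in electronic energy in the gas phase.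

B: Where does the step lead?

A: The step has a reaction energy of 0.3 kcal/mol in electronic energy between the minima at the two ends of the path at ωB97M-V/def2-TZVP//B3LYP-D3(BJ)/def2-SVP in the gas phase.

B: And with the level of the geometries?

A: That level gives a reaction energy of 8.4 kcal/mol in electronic energy between the minima at the two ends of the path at B3LYP-D3(BJ)/def2-SVP in the gas phase. The blind forecast of -21.0 kcal/mol for the reaction energy in electronic energy between the minima at the two ends of the path at ωB97M-V/def2-TZVP//B3LYP-D3(BJ)/def2-SVP in the gas phase turned out 21.3 kcal/mol too low.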